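Take `O=[C:9]=[C:7](Cl)Cl.CC(C)C[C:2]#[C:6]C(F)(F)F>>CC(C)C[C:2]1=[C:6](C(F)(F)F)[C:9](=O)[C:7]1(Cl)Cl` and name the bonds to be made and broken: C7-C2 and C9-C6 form, and no pair of atoms comes apart. The step drawn here, read from left to right, is a [2+2] cycloaddition of a ketene with an alkyne to a cyclobutenone.

What do you have on the left? Two molecules. One is dichloroketene, a row of oxygen, C9 and C7 with a double bond on each side of C9, and C7 carries the two chlorine atoms. The other is an alkyne, with the triple bond between C2 and C6. What sits at its two ends? C2 bears an isobutyl group, attached through a methylene carbon that leads on to a carbon with two methyl groups. C6 bears a trifluoromethyl group. Does either molecule carry a formal charge? No, and neither does the product.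

Now look at the right, where you find one molecule. Its ring has four carbons, and you can walk round it by label: C2, C6, C9, C7, and back to C2. Which end of the alkyne is bonded to which end of the ketene? C7, with its chlorines, is bonded to the isobutyl end, and C9 to the trifluoromethyl end. What becomes of the multiple bonds between these atoms? C7-C9 drops to a single bond, which leaves C9 as the ketone carbon of the ring, between C7 and C6. C6-C2, a triple bond on the left, is a double bond on the right, and it is the one double bond in the ring.

Both levels are run on one set of geometries, from B3LYP-D3(BJ)/def2-SVP; by reaction energy is meant the difference between the separate, relaxed molecules of the two sides; the comparison is of electronic energies in the gas phase. At M06-2X/def2-TZVP this step's reaction energy is -53.6 kcal/mol; at ωB97M-V/def2-TZVP it is -58.1 kcal/mol: a shift of -4.5 kcal/mol. In this class, with 108 steps counted, the shift has a median of -3.8 kcal/mol, eight of ten from -4.7 kcal/mol to -2.8 kcal/mol; among those counted, this step lies inside that span. On a further step of the class, its reaction energy at M06-2X/def2-TZVP less 3.8 kcal/mol stands for the one at ωB97M-V/def2-TZVP; 1.0 kcal/mol is the margin, as far as that span reaches from the median; what the margin covers is the shift's spread among the counted steps, not the error of either level. Applied to this step, the rule turns -53.6 kcal/mol into -57.4 kcal/mol (less 3.8 kcal/mol); the value computed at ωB97M-V/def2-TZVP is -58.1 kcal/mol, 0.7 kcal/mol away, inside the margin; without the median shift the two values lie 4.5 kcal/mol apart.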